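The forecaster saw the drawn structures, the bonds that change, the level and the medium, and it saw no energy, length or bond order from the calculation. A chemist handed the same drawing starts here: `C=CC[N:1]=[N+:4]=[N-:3].N#CC[CH:2]=[CH2:9]>>C=CC[N:1]1[N:4]=[N:3][CH2:9][C@H:2]1CC#N`. The step drawn here, read from left to right, is a 1,3-dipolar cycloaddition of an azide to an alkene. In this pairing, partner A is `C=CC[N:1]=[N+:4]=[N-:3]`, which bears N1, N3 and N4, and partner B is `[CH2:9]=[CH:2]CC#N`, which bears C2 and C9.

Reading the drawing atom by atom gives the following. N1 carries the allyl group, N4 stands in the middle of the azide with the formal plus charge, and N3 stands at the end with the formal minus charge. In partner B, C2 carries the cyanomethyl group and C9 is the bare methylene end. Two bonds form, N1-C2 and N3-C9. C2-C9 drops to a single bond, and so does N1-N4. The product is a five-membered ring running N1, N4, N3, C9, C2 and back to N1, and the double bond of the allyl group comes through as drawn.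

The forecaster judged the alkene to be only weakly activated. It reasoned that the cyano group could act on the alkene by induction alone, with a carbon standing between them. It expected no electronic help from the alkyl azide either. The forecaster reasoned that the azide would have to bend and the alkene would have to pyramidalize. It expected a barrier near the middle of the range for plain alkenes. The forecaster thought the bond to the substituted carbon C2 would be the longer of the two at the transition state. It reasoned that a weakly polarized alkene should keep the difference between the two lengths small. It also reasoned that both forming bonds should still be stretched at the transition state in an exothermic reaction. It expected that transition state to be central.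

Now for the calculation, starting with the climb. Energies are given in electronic energy at ωB97M-V/def2-TZVP//B3LYP-D3(BJ)/def2-SVP in the gas phase and a barrier is counted from the separated molecules, unless something else is named. The calculation arrives at a barrier of 19.1 kcal/mol in electronic energy above the separated molecules at ωB97M-V/def2-TZVP//B3LYP-D3(BJ)/def2-SVP in the gas phase. The blind forecast of 19.0 kcal/mol for the barrier in electronic energy above the separated molecules at ωB97M-V/def2-TZVP//B3LYP-D3(BJ)/def2-SVP in the gas phase lies 0.1 kcal/mol under the calculated value and counts as a hit. For the step as a whole there is a -32.2 kcal/mol reaction energy in electronic energy between the separate, relaxed molecules of the two sides at ωB97M-V/def2-TZVP//B3LYP-D3(BJ)/def2-SVP in the gas phase. Along the path the bonds change in one stage.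

How far apart are the reacting atoms at the top of the climb? The optimised structure has N1-C2 at 2.15 Å at the transition state. The forecast of 2.25 Å for N1-C2 is 0.10 Å longer than the calculated value and counts as a hit. At the other end of the azide stands N3-C9 at 2.09 Å. For that distance, the forecast of 2.10 Å for N3-C9 is 0.01 Å longer than the calculated value and counts as a hit. Set side by side, N3-C9 at the transition state, 2.09 Å, is shorter than N1-C2, 2.15 Å. For scale, the product has N1-C2 at 1.46 Å at the product end of the path and N3-C9 at 1.48 Å.

What about the orbitals of the two molecules? On that side the calculation has the HOMO of partner A at -7.1 eV at B3LYP-D3(BJ)/def2-SVP and the LUMO of partner A at -0.8 eV at B3LYP-D3(BJ)/def2-SVP. Next to these stand the HOMO of partner B at -7.9 eV at B3LYP-D3(BJ)/def2-SVP and the LUMO of partner B at -0.5 eV at B3LYP-D3(BJ)/def2-SVP. Which pairing of the two lies closer in energy? Here the gap from the HOMO of partner A to the LUMO of partner B at B3LYP-D3(BJ)/def2-SVP, 6.7 eV, is smaller than the gap from the HOMO of partner B to the LUMO of partner A at B3LYP-D3(BJ)/def2-SVP, 7.1 eV.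

How much charge has moved between the molecules by the top of the climb? In what comes next, by bond order is meant the Wiberg bond order in the IAO basis, by charge the IAO charge, at B3LYP-D3(BJ)/def2-SVP. The count runs like this: partner A has taken up 0.04 e of charge at the transition state, and partner B has given up 0.04 e of charge at the transition state. At the azide end, the calculation has N1 with a charge of -0.29 e at the reactant end of the path and N1 with a charge of -0.21 e at the transition state. Its far nitrogen shows N3 with a charge of -0.20 e at the reactant end of the path and N3 with a charge of -0.18 e at the transition state.

How far have the bonds themselves come at that point? The two forming bonds show N1-C2 with a bond order of 0.33 and N3-C9 with a bond order of 0.40. The bonds of the starting molecules stand at N1-N4 with a bond order of 1.44, C2-C9 with a bond order of 1.54 and N4-N3 with a bond order of 2.05. Measured against the whole path, N1-C2 stands at 34% of its change in bond order, and N3-C9 stands at 40% of its change in bond order. On average the two forming bonds stand at 37% of their change in bond order. The blind forecast that the transition state would be central does not hold: this is an early transition state.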